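`C[C:4](=[CH2:1])[C:7](F)=[CH2:5].FC(F)(F)[CH:8]=[O:2]>>C[C:4]1=[C:7](F)[CH2:5][C@H:8](C(F)(F)F)[O:2][CH2:1]1`

`C[C:4](=[CH2:1])[C:7](F)=[CH2:5].C[CH:8]=[O:2]>>C[C:4]1=[C:7](F)[CH2:5][C@H:8](C)[O:2][CH2:1]1`

Each of the two reactions drawn here, read from left to right, is a hetero-Diels-Alder reaction of a diene with a heterodienophile.

The trifluoromethyl member and the methyl member start from the same diene, `[CH2:1]=[C:4](C)[C:7](=[CH2:5])F`. Its two double bonds are C1-C4 and C5-C7, and a single bond, C7-C4, links them. C4 carries a methyl group and C7 carries a fluorine. The partner in each reaction is an aldehyde, with C8 double-bonded to O2. Two bonds form in both reactions: C5-C8 joins one end of the diene to the aldehyde carbon, and C1-O2 joins the other end to the aldehyde oxygen. C8-O2 drops to a single bond, C4-C1 drops to a single bond, C5-C7 drops to a single bond, and C7-C4 rises to a double bond. The one group that is changed stands on C8. The aldehyde of the trifluoromethyl member, `[O:2]=[CH:8]C(F)(F)F`, has a trifluoromethyl group there, and the aldehyde of the methyl member, `C[CH:8]=[O:2]`, has a methyl group. So the changed group sits directly on a reacting atom, one that gains a bond. Each product is a six-membered ring holding one oxygen, running O2, C1, C4, C7, C5, C8: `CC1=C(F)C[C@H](C(F)(F)F)OC1` for the trifluoromethyl member and `CC1=C(F)C[C@H](C)OC1` for the methyl member.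

The barriers are told in electronic energy, all of them at B3LYP-D3(BJ)/def2-SVP; the zero of both barriers is the separated molecules; at 1.0 kcal/mol or less a gap counts as too close to call; no structure is optimised anew in the solvent model: the geometries are the gas-phase ones.

The barriers in the gas phase are 10.7 kcal/mol for the trifluoromethyl member and 21.7 kcal/mol for the methyl member: the two lie 11.0 kcal/mol apart, and the trifluoromethyl member has the lower barrier.

In a conductor-like polarizable continuum model of toluene the calculation gives 10.8 kcal/mol for the trifluoromethyl member and 22.4 kcal/mol for the methyl member: the two lie 11.6 kcal/mol apart, and the trifluoromethyl member has the lower barrier.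

With the change of medium the trifluoromethyl member's barrier moves by +0.1 kcal/mol and the methyl member's by +0.7 kcal/mol: the gap (the methyl member's barrier less the trifluoromethyl member's) goes from +11.0 kcal/mol to +11.6 kcal/mol and so moves by 0.6 kcal/mol.

Taking the counted pairs of the class together, 507 pairs of 515 reactions, a single barrier moves by a median of 0.5 kcal/mol, the gap of a pair by a median of 0.3 kcal/mol, signs left aside; eight of ten gaps keep within 0.7 kcal/mol; of the 355 pairs whose gap is called in the gas phase, the order is kept in the conductor-like model of toluene by 337, turned round by none and too close to call for 18; this pair is one of those counted.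

Where a further pair of the class comes in, what the gap is in the gas phase serves as the estimate in the conductor-like model of toluene, and 0.7 kcal/mol is what eight of ten keep within; a single barrier moves further, though by less than twice as much: 0.5 kcal/mol in the median against 0.3 kcal/mol; these numbers are on the change of medium alone, not on how true the continuum model is.

This pair's gap moves by 0.6 kcal/mol, within the 0.7 kcal/mol that eight of ten keep; and the order stands: the lower barrier is the trifluoromethyl member's in the gas phase and in the conductor-like model of toluene.

How often such an estimate holds was counted on some computed cases of the class; for further cases it may hold less often.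

The members are compared by their exo transition states, and the endo ones are left out.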